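The bonds to be made and changed in `C[C:7](Cl)=[C:4]=O.C1C[CH:5]=[CH:3]O1>>C[C@@:7]1(Cl)[C:4](=O)[C@H:3]2OCC[C@@H:5]12` are these: C7-C5 forms, C4-C3 forms, C7-C4 drops to a single bond and C3-C5 drops to a single bond, and every atom stays attached to its old neighbours.

The step drawn here, read from left to right, is a [2+2] cycloaddition of a ketene with an alkene to a cyclobutanone.

One partner is the ketene, a chain of three atoms in which C7 is doubly bonded to C4 and C4 is doubly bonded to oxygen. C7 is the substituted end of this chain: it bears a methyl group and a chlorine atom, and it carries no hydrogen. C4 bears nothing beyond C7 and the oxygen.

The other partner is the alkene, a five-membered ring of four carbons and one oxygen, with its double bond between C3 and C5. The two alkene carbons differ in their neighbours. C3 bears one hydrogen and is bonded directly to the ring oxygen. C5 bears one hydrogen and is bonded to a methylene group of the ring. A second methylene group closes the ring between that one and the oxygen.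

The labels pair the ends of the two double bonds: the central ketene carbon C4 is joined to the oxygen-bearing C3, and the substituted carbon C7 is joined to C5. Read around the new ring, the atoms run C7, C4, C3, C5 and back to C7, which makes four ring atoms, all of them carbon.

In the product, C4 is a ring carbonyl carbon that has kept its double bond to oxygen and now stands between C7 and C3. C7 has four neighbours: the methyl group, the chlorine atom, C4 and C5. C3 and C5 each keep their hydrogen and are shared by the four-membered ring and the five-membered ring, so the product is a fused bicycle. The drawn product has three stereocentres, at C7, C3 and C5.

At B3LYP-D3(BJ)/def2-SVP in the gas phase: electronic energies, counted from the complex of the two partners; a bond's progress is the share made of its change in Wiberg bond order between the path's two ends.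

The step has a barrier of 28.1 kcal/mol and a reaction energy of -21.4 kcal/mol.

At the saddle point C7-C5 measures 2.73 Å (bond order 0.22) and C4-C3 measures 1.75 Å (bond order 0.59).

43%: so far, on the mean, the two forming bonds have come at the saddle point; over 53 steps of the class, computed alike, the median is 41%, and the middle eight tenths run from 26% to 49%: this step lies inside that span.

Up to a reaction energy of -28.4 kcal/mol, their median, these steps make up the more downhill half, with saddle points at a median of 30%; the other half at 47%: in this class the bonds have come less far at the saddle points of the more downhill steps; this step is of the less downhill half.

Three classes computed alike, in the order of their median reaction energies, each with that median and with the median of how far the bonds have come at its saddle points: 120 steps of the kind an epoxidation of an alkene by a peracid (the Prilezhaev reaction): -52.6 kcal/mol, 28%; this step's own class, 53 steps: -28.4 kcal/mol, 41%; 54 steps of the kind an ester pyrolysis (syn elimination of an acid from a carboxylic or carbonic ester): +9.6 kcal/mol, 53%.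

Of every 100 steps of this step's class 0 have the bond in C7-C5's place further along at the saddle point, 100 the one in C4-C3's place, and in 0 the two are level or no call can be made; in this step C4-C3 is the further along.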